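Begin with what you can read off the drawing: `COCCC[C:1](C)([CH3:8])[S@:4](C)=[O:2]>>COCCC[C:1](C)=[CH2:8].C[S:4][OH:2]`. As drawn, from left to right, this step is a sulfoxide syn elimination. What stands on the reacting atoms? Take C1 in the reactant `COCCC[C:1](C)([CH3:8])[S@:4](C)=[O:2]`: it carries S4, the methyl carbon C8, a second methyl group and a three-carbon chain that ends in a methoxy group. S4 is drawn as a stereocentre, bonded to C1, to O2 and to a methyl group of its own. C8 holds three hydrogens, and one of them is named H8. Which bonds change? H8 passes from C8 to O2: the H8-C8 bond breaks and the new H8-O2 bond forms. The C1-S4 bond breaks, C8-C1 rises to a double bond, and S4-O2 drops to a single bond. What do you have at the end? Two molecules. One is the alkene `[CH2:8]=[C:1](C)CCCOC`, in which C8 is now a terminal methylene carbon on C1. The other is `C[S:4][OH:2]`, in which S4 bears a methyl group and O2, and O2 bears the former H8.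

No structure was relaxed in a solvent model: each such model acts on the gas-phase geometries as they are; every barrier is taken from the reactant at its lowest located minimum; every barrier here is an electronic energy at B3LYP-D3(BJ)/def2-SVP. From the gas phase to a conductor-like polarizable continuum model of toluene this step's barrier goes from 26.3 kcal/mol to 26.1 kcal/mol: the change of medium shifts the barrier by -0.2 kcal/mol. Taking the 127 counted steps of the class together, the median of the shifts is +1.1 kcal/mol, and +0.4 kcal/mol to +1.6 kcal/mol is the span of eight in ten; this step does not belong to those counted and lies below that span. Turning to a further step of this class, to get the barrier in the conductor-like model of toluene, add 1.1 kcal/mol to the one in the gas phase, the margin being 0.7 kcal/mol, the span's greatest distance from the median; the margin is as wide as the shift scatters in the class and says nothing of a model's accuracy; the margin of this class is larger than half of its median shift (0.7 kcal/mol against 1.1 kcal/mol): in eight of ten counted steps the barrier shifts the same way, by +0.4 kcal/mol at one end and +1.6 kcal/mol at the other, so the class gives the direction and not the size. On the present step 26.3 kcal/mol plus 1.1 kcal/mol comes out at 27.4 kcal/mol; in the conductor-like model of toluene the calculation finds 26.1 kcal/mol; the gap, 1.3 kcal/mol, lies outside the margin; without the 1.1 kcal/mol of the rule the gap is 0.2 kcal/mol, the smaller of the two: here the 1.1 kcal/mol takes the estimate further off. This step's gas-phase barrier is better taken from ωB97M-V/def2-TZVP, which on the same geometries gives 36.3 kcal/mol.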